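`C[S@+:1]([CH2-:8])[CH2:6]/[CH:7]=[CH:4]/C1CCCC1>>C[S:1][CH2:8][C@H:4](C1CCCC1)[CH:7]=[CH2:6]`

`C[S@+:1]([CH2-:8])[CH2:6]/[CH:7]=[CH:4]/C>>C[S:1][CH2:8][C@H:4](C)[CH:7]=[CH2:6]`

Taken from left to right as drawn, each of the two reactions is a [2,3]-sigmatropic rearrangement of an allylic sulfonium or ammonium ylide.

Both reactions are built on one core: a sulfur, S1, carrying a methyl group, a methylene carbon C8 and a three-carbon allyl chain of C6, C7 and C4. The left-hand side of each reaction is that allylic sulfonium ylide. S1 has a formal positive charge and C8 a formal negative charge, C6 is the chain carbon bonded to S1, and the double bond joins C7 and C4. The right-hand side is a neutral sulfide with a vinyl group. Comparing the two sides, the right-hand side has a new bond, C4-C8, and the C6-S1 bond is gone. C4-C7 drops to a single bond and C7-C6 rises to a double bond, so C6 is now the methylene end of the alkene. C4 has become a stereocentre, bearing a hydrogen, C8, C7 and one further group. That group is the one change between the reactions: a cyclopentyl ring on C4 in the cyclopentyl member, a methyl group on C4 in the methyl member. On both sides of each reaction it sits directly on C4, an atom whose bonds change.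

One definition serves both members: right-hand side less left-hand side, taken between the reactant and the product, each at its lowest located minimum; the four reaction energies are electronic energies, computed for the gas phase; which member has the lower, that is the more negative, reaction energy is said only for differences above 1.0 kcal/mol; the structures of reactants and products were optimised once, at B3LYP-D3(BJ)/def2-SVP, and both levels use them. The cyclopentyl member has a reaction energy of -51.8 kcal/mol at B3LYP/def2-SVP, the methyl member one of -53.8 kcal/mol; the two differ by 2.0 kcal/mol, with the methyl member the lower. The reaction energies at B3LYP-D3(BJ)/def2-SVP are -52.2 kcal/mol (the cyclopentyl member) and -53.0 kcal/mol (the methyl member); the two differ by 0.8 kcal/mol: too close to call. The methyl member's reaction energy less the cyclopentyl member's equals the energy of an exchange on paper, in which the methyl member's reaction runs forwards and the cyclopentyl member's backwards. The step from B3LYP/def2-SVP to B3LYP-D3(BJ)/def2-SVP changes the reaction energy of the cyclopentyl member by -0.4 kcal/mol and that of the methyl member by +0.8 kcal/mol; with its sign, the difference is -2.0 kcal/mol before and -0.8 kcal/mol after the change, 1.2 kcal/mol apart. In this class, where 32 pairs of 41 reactions are counted, by size, reaction energies shift by 1.1 kcal/mol in the median and differences change by 0.7 kcal/mol; eight in ten differences change by no more than 1.2 kcal/mol; 16 pairs can be ranked at B3LYP/def2-SVP, and at B3LYP-D3(BJ)/def2-SVP the ranking is unchanged in 10, reversed in none and lost, as too close, in 6; this pair was itself counted for the class. Looking ahead to the next pair of this class, the difference at B3LYP-D3(BJ)/def2-SVP can be put equal to the one at B3LYP/def2-SVP, a rule that is off by 1.2 kcal/mol or less eight times out of ten; the ranking is kept in 10 of 16 ranked pairs; for a single reaction energy the median shift is 1.1 kcal/mol: above a difference's 0.7 kcal/mol, yet under twice that; whether either level is right in itself, these counts do not say. In this pair the difference changes by 1.2 kcal/mol, within the rule's 1.2 kcal/mol; the ranking that can be given at B3LYP/def2-SVP, with the methyl member lower, is too close to call at B3LYP-D3(BJ)/def2-SVP.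

How often such an estimate holds was counted on some computed cases of the class; for further cases it may hold less often.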